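`C[C:8](C)=[CH:9][CH2:6][O:4][CH:3]=[CH2:2]`

Note to self, reading the drawn structures: two methyl groups sit on C8, and the other reacting carbons carry hydrogens and their neighbours in the chain, in `C[C:8](C)=[CH:9][CH2:6][O:4][CH:3]=[CH2:2]>>C[C:8](C)([CH2:2][CH:3]=[O:4])[CH:9]=[CH2:6]`.

The step drawn here, read from left to right, is a Claisen-type [3,3]-sigmatropic rearrangement of an allyl vinyl or allyl aryl ether, sulfide or amine.

The reactant is an open chain with two alkene units joined through one ether oxygen, O4. On one side of O4 stands the vinyl unit: C3 carries one hydrogen and is double-bonded to C2, a methylene end. On the other side stands the allyl unit: C6 is a methylene carbon bonded to O4 and to C9, C9 carries one hydrogen and is double-bonded to C8, and C8 holds the two methyl groups and bears no hydrogen. Read along the chain, the reacting atoms run C2, C3, O4, C6, C9, C8, with C2 and C8 at the two ends.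

One bond forms and one breaks. C2-C8 forms, joining the methylene end of the vinyl unit to the carbon with the two methyl groups. O4-C6 breaks, cutting the allyl unit from the oxygen. The other four bonds of the chain keep their atoms and change order: C3-O4 rises to a double bond, C6-C9 rises to a double bond, C2-C3 drops to a single bond, and C9-C8 drops to a single bond. No hydrogen moves.

New in the product: an aldehyde group at C3, a terminal alkene between C9 and C6, and a quaternary carbon at C8, which bears the two methyl groups, the methylene C2 and the vinyl carbon C9.

On geometries from B3LYP-D3(BJ)/def2-SVP throughout: electronic energies in the gas phase, with barriers from the reactant at its lowest located minimum. -4.8 kcal/mol: by so much this step's barrier moves from B3LYP/def2-SVP, 33.0 kcal/mol, to B3LYP-D3(BJ)/def2-SVP, 28.2 kcal/mol. The class's own record, 2,091 steps computed alike: a median move of -3.3 kcal/mol, eight of ten from -5.2 kcal/mol to -1.6 kcal/mol: this step lies inside that span. Add the class's median to a barrier at B3LYP/def2-SVP: in eight of ten or more of these steps the sum lay within 1.9 kcal/mol of the barrier at B3LYP-D3(BJ)/def2-SVP; on a next step of the class allow for as much. For this step too the sum came within the allowance: 29.7 kcal/mol, 1.5 kcal/mol from its barrier at B3LYP-D3(BJ)/def2-SVP.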